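Which bonds have to be made, and which broken, in `Cl[C:5]#[N+:1][N-:3]c1ccccc1.FC(F)C[C:7]#[CH:9]>>FC(F)C[c:7]1[c:5](Cl)[n:1][n:3](-c2ccccc2)[cH:9]1`? The step drawn here, read from left to right, is a 1,3-dipolar cycloaddition of a nitrile imine to an alkyne. Take the new ones: C5-C7 forms and N3-C9 forms. And what is gone? You will find no atom missing from the right-hand side and no link between two atoms lost. What you do find is two triple bonds, C5-N1 and C7-C9, each drawn as a double bond in a conventional drawing of the product ring.

What are you looking at on the left? One molecule is the nitrile imine, a chain of C5, N1 and N3 with a formal plus charge on N1 and a formal minus charge on N3. C5 carries a chlorine atom, and N3 carries a phenyl ring. The other molecule is a terminal alkyne. C9 carries a hydrogen atom, and C7 carries a methylene group joined to a carbon with two fluorine atoms and one hydrogen atom.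

And on the right? You have one neutral molecule, a pyrazole, whose five-membered ring runs through C5, N1, N3, C9 and C7. The formal charges of the nitrile imine have no counterpart there. Which alkyne carbon meets which end of the nitrile imine? The carbon with the side chain meets the carbon with the chlorine, and the carbon with the hydrogen meets the nitrogen with the phenyl ring.

Both levels are run on one set of geometries, from B3LYP-D3(BJ)/def2-SVP; by reaction energy is meant the difference between the separate, relaxed molecules of the two sides; electronic energies in the gas phase are used throughout. The reaction energy of this step is -115.6 kcal/mol at B3LYP-D3(BJ)/def2-SVP, -106.4 kcal/mol at B3LYP-D3(BJ)/def2-TZVP, a shift of +9.2 kcal/mol. Among the 384 steps counted for this class, the same change of level shifts the reaction energy by +8.7 kcal/mol in the median, by +7.9 kcal/mol to +10.2 kcal/mol in eight of ten; this step, one of those counted, lies inside that span. As to a further step of the class, the estimate of the reaction energy at B3LYP-D3(BJ)/def2-TZVP is the value at B3LYP-D3(BJ)/def2-SVP plus 8.7 kcal/mol, usually to within 1.5 kcal/mol (how far the span above reaches from its median); that margin is on the change of level alone. Applied to this step, the rule turns -115.6 kcal/mol into -106.9 kcal/mol (plus 8.7 kcal/mol); at B3LYP-D3(BJ)/def2-TZVP the calculation gives -106.4 kcal/mol, 0.5 kcal/mol away, inside the margin.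

How often such an estimate holds was counted on some computed cases of the class; for further cases it may hold less often.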